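`[CH:5]#[N+:9][S-:3].C[C:7](C)=[CH:6]c1ncco1>>C[C:7]1(C)[CH:5]=[N:9][S:3][C@@H:6]1c1ncco1`

`FC(F)[C:5]#[N+:9][S-:3].C[C:7](C)=[CH:6]c1ncco1>>C[C:7]1(C)[C:5](C(F)F)=[N:9][S:3][C@@H:6]1c1ncco1`

Read from left to right, both reactions drawn here are of one class: each is a 1,3-dipolar cycloaddition of a nitrile sulfide to an alkene.

The hydrogen member and the difluoromethyl member share one alkene, `C[C:7](C)=[CH:6]c1ncco1`. Its double bond joins C7, which carries two methyl groups, to C6, which carries one hydrogen atom and an oxazole ring. That ring is attached through its carbon between the ring oxygen and the ring nitrogen, and none of its bonds changes in the drawing. The partner in each reaction is a nitrile sulfide, a chain of three atoms: C5 is triple-bonded to N9, N9 bears a formal positive charge, and S3 bears a formal negative charge. In each reaction, C5-C7 forms and S3-C6 forms. C7-C6 drops to a single bond, and C5-N9 drops from a triple to a double bond. No bond breaks, and both formal charges disappear.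

The one group that is changed sits on C5, an atom that gains a bond. In the hydrogen member, `[CH:5]#[N+:9][S-:3]`, C5 carries a hydrogen atom; in the difluoromethyl member, `FC(F)[C:5]#[N+:9][S-:3]`, it carries a difluoromethyl group, bonded through that group's carbon. The products are `C[C:7]1(C)[CH:5]=[N:9][S:3][C@@H:6]1c1ncco1` and `C[C:7]1(C)[C:5](C(F)F)=[N:9][S:3][C@@H:6]1c1ncco1`. Each contains a five-membered ring that runs C7, C5, N9, S3, C6, with sulfur bonded directly to nitrogen. In this ring, C7 keeps its two methyl groups and C6 keeps the oxazole ring.

Both media use one set of geometries, optimised in the gas phase; the numbers compared are electronic energies at B3LYP-D3(BJ)/def2-SVP; a gap is called only where it is larger than 1.0 kcal/mol; both members' barriers are counted from the separated molecules.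

In the gas phase the barrier is 5.7 kcal/mol for the hydrogen member and 2.0 kcal/mol for the difluoromethyl member; between the two lies a gap of 3.7 kcal/mol, the difluoromethyl member being the lower.

The hydrogen member's barrier stands at 7.0 kcal/mol and the difluoromethyl member's at 3.1 kcal/mol in a conductor-like polarizable continuum model of toluene; the gap is 3.9 kcal/mol, and the lower barrier is the difluoromethyl member's.

Between the gas phase and the conductor-like model of toluene the two barriers move by +1.3 kcal/mol (the hydrogen member) and +1.1 kcal/mol (the difluoromethyl member); the difluoromethyl member's barrier less the hydrogen member's makes a gap of -3.7 kcal/mol before the change and of -3.9 kcal/mol after, a move of 0.2 kcal/mol.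

Over 522 counted pairs, made of 364 reactions of this class, by size, the median move is 1.5 kcal/mol for a barrier and 0.3 kcal/mol for a gap, and eight gaps of ten move by 0.6 kcal/mol or less; the order that is called in the gas phase, in 284 pairs, stands in the conductor-like model of toluene in 258, is turned round in none and is too close to call in 26; the count takes in this pair too.

With a further pair of the class in view, take the gap in the gas phase as the estimate of the gap in the conductor-like model of toluene, usually to within 0.6 kcal/mol; the barriers themselves move at least twice as far: 1.5 kcal/mol in the median against 0.3 kcal/mol; what is counted is what the change of medium does to a pair's gap, not the error of the continuum model.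

For this pair the gap's move is 0.2 kcal/mol: within the 0.6 kcal/mol that covers eight cases of ten; the order of the two holds, with the difluoromethyl member the lower in the gas phase as in the conductor-like model of toluene.

How often such an estimate holds was counted on some computed cases of the class; for further cases it may hold less often.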